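Take the drawn structures and start with what sits at the reacting atoms: in `Br[C:1]1=[C:3](c2ccccc2)[O:6][C:10](=[O:7])[C:2]1=[O:4]>>[O+:7]#[C-:10].Br[C:1]([C:3](c1ccccc1)=[O:6])=[C:2]=[O:4]` you find a bromine atom on C1, a phenyl group on C3, the carbonyl oxygen O4 on C2 and the carbonyl oxygen O7 on C10. The step drawn here, read from left to right, is a loss of carbon monoxide from a furan-2,3-dione to an alpha-oxoketene.

What kind of molecule is the reactant `[O:7]=[C:10]1[O:6][C:3](c2ccccc2)=[C:1](Br)[C:2]1=[O:4]`? It is a five-membered ring of C1, C3, O6, C10 and C2, in that sequence round the ring, with a drawn double bond between C1 and C3. The atom to watch is C10: it carries O7, and its two ring neighbours are O6 and C2. Which bonds must break? Two of them, O6-C10 and C10-C2, and both are at C10. No pair of atoms that stands apart in the reactant is bonded in the products.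

What becomes of C10? It ends up bonded to O7 alone, in `[C-:10]#[O+:7]`, where C10-O7 is drawn as a triple bond, with a formal positive charge on O7 and a formal negative charge on C10. And what remains of the ring? An open chain, `[O:4]=[C:2]=[C:1](Br)[C:3](=[O:6])c1ccccc1`, running from O4 through C2, C1 and C3 to O6. In this chain O6-C3 rises to a double bond, which makes C3 a ketone carbon bearing the phenyl group. C1-C3 drops to a single bond, and C2-C1 rises to a double bond. C1 still bears its bromine atom, and C2 now bears just two partners, C1 and O4, each by a double bond.

In this class one molecule passes through the saddle point; level, geometries and harmonic frequencies: B3LYP-D3(BJ)/def2-SVP, gas phase; both barriers count from the reactant at its lowest located minimum. Vibrations keep half a quantum each even at absolute zero: the zero-point energy; its change on the way to the saddle point goes into the barrier. This reaction's barrier: 34.7 kcal/mol in electronic energy, 31.7 kcal/mol with zero-point energy; the correction is -3.0 kcal/mol. Four in five of 313 counted reactions of the class show a correction from -3.0 kcal/mol to -2.5 kcal/mol, median -2.8 kcal/mol. What to try on a further reaction of the class: take off 2.8 kcal/mol, allow a margin of 0.3 kcal/mol; at least four cases in five stayed inside that. Here: 31.9 kcal/mol with the median correction, 31.7 kcal/mol by the calculation: 0.2 kcal/mol apart, inside the margin.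

How often such an estimate holds was counted on some computed cases of the class; for further cases it may hold less often.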